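Which groups sit on or next to the reacting atoms in `C1COC([C:6]2=[CH:7][C@H:8]3O[C@@H:3]2[CH:4]=[CH:2]3)O1>>o1[cH:3][cH:4][cH:2][cH:8]1.C1COC([C:6]#[CH:7])O1`? The reactant `[CH:2]1=[CH:4][C@H:3]2O[C@@H:8]1[CH:7]=[C:6]2C1OCCO1` carries one substituent, a cyclic acetal on C6. It is joined to C6 through its acetal carbon, the carbon that holds both of its oxygen atoms. That acetal is a five-membered ring of two oxygen atoms, two methylene groups and the acetal carbon.

What stands on the other reacting carbons? C7, at the other end of the double bond from C6, carries a hydrogen atom and no group. C3 and C8 are the two bridgeheads. Each carries a hydrogen atom, and a bridging oxygen atom links them. C4 and C2 make up the second double bond, with one hydrogen atom on each carbon. C6, the carbon with the acetal, is bonded to C3. C7, the carbon with no group, is bonded to C8.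

The step drawn here, read from left to right, is a retro-Diels-Alder loss of an alkyne from a 7-oxanorbornadiene to a furan.

Which bonds does that involve? Two bonds break, C3-C6 and C8-C7, and no bond forms as drawn. Of the two, C3-C6 ends at the carbon that bears the acetal, and C8-C7 ends at the carbon that bears only hydrogen. So the two breaking bonds differ in what stands on their carbons, as drawn.

What happens to the bonds that stay? C3-C4 rises to a double bond, and C2-C8 rises to a double bond. C4-C2 drops to a single bond. C7-C6 rises to a triple bond. The bonds of the acetal stand outside this list of changes.

What comes apart at the end of the path? The bridging oxygen atom stays bonded to C3 and C8, and these two carbons, with C4 and C2, make up the furan `c1ccoc1`. This furan bears no substituent, and each of its four carbon atoms carries a hydrogen atom. C6 and C7 leave as the alkyne `[CH:7]#[C:6]C1OCCO1`, with the acetal still on C6 and the hydrogen atom still on C7.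

Energies are electronic, at B3LYP-D3(BJ)/def2-SVP in the gas phase, counted from the minimum at the reactant end of the path; how far a bond has come means the share made of its change in Wiberg bond order between the path's two ends. 35.7 kcal/mol up to the saddle point, +11.1 kcal/mol from end to end of the path. At the saddle point C3-C6 measures 2.15 Å (bond order 0.38) and C8-C7 measures 2.14 Å (bond order 0.41). 60%: so far, on the mean, the two breaking bonds have come at the saddle point; over 90 steps of the class, computed alike, the median is 60%, and the middle eight tenths run from 59% to 62%: this step lies at that median. Up to a reaction energy of +11.2 kcal/mol, their median, these steps make up the less uphill half, with saddle points at a median of 60%; the other half at 61%: within a point of each other: in this class the two halves do not part; this step is of the less uphill half. The 87 classes computed alike, cut in three by their median reaction energies: in the most downhill third (-107.9 kcal/mol to -31.5 kcal/mol) the classes' saddle points lie at a median of 27%, in the middle third at 39%, in the third at the uphill end (-9.5 kcal/mol to +39.7 kcal/mol) at 51%; this step's class, at +11.2 kcal/mol, is of the last third; for related steps textbooks know this direction, the more downhill the earlier the saddle point, as the Hammond postulate. Eight of ten or more of the steps of this step's class keep within 2 points of its median; allow for as much on a next step of the class.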